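`C[C:1](=[CH2:8])[C:3](C)=[O:9].C1C[CH:7]=[CH:5]O1>>C[C:1]1=[C:3](C)[O:9][C@H:5]2OCC[C@H:7]2[CH2:8]1`

An enone with a methyl group on each inner carbon meets a five-membered cyclic enol ether, and a six-membered ring closes onto the five-membered one. Two bonds form: C8-C7 and O9-C5. Which new bond has come furthest at the transition state, the one from the enone's methylene end to the ring's alkene carbon, or the one from the carbonyl oxygen to the carbon beside the ring oxygen?

As to the names of the two molecules, partner A is `[CH2:8]=[C:1](C)[C:3](C)=[O:9]`, which bears C1, C3, C8 and O9, and partner B is `[CH:7]1=[CH:5]OCC1`, which bears C5 and C7. In the calculation, where the path begins, the two partners lie side by side in one complex.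

The Wiberg bond orders (IAO basis, at B3LYP-D3(BJ)/def2-SVP) of the bonds that change, each at the reactant end of the path, at the transition state and at the product end: C8-C7 0.00, 0.49, 0.99; O9-C5 0.00, 0.20, 0.91; C1-C3 1.00, 1.28, 1.76; C8-C1 1.87, 1.38, 1.01; C3-O9 1.81, 1.54, 1.01; C7-C5 1.83, 1.37, 0.96.

C8 is the methylene end of the enone and C7 the alkene carbon joined to the ring's methylene groups; O9 is the carbonyl oxygen. The reacting atoms form a ring of six atoms at the exo transition state, and of the bonds that form or break, C8-C7, which forms, has come furthest at the transition state, 49% of its change in bond order, and O9-C5, which forms, least, 22%.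

Again reactant end, transition state, product end of the path: the labelled atoms' IAO charges, at B3LYP-D3(BJ)/def2-SVP, in e: C8 -0.25, -0.20, -0.24; C1 -0.03, -0.11, -0.06; C3 0.37, 0.30, 0.18; O9 -0.42, -0.48, -0.38; C7 -0.23, -0.20, -0.13; C5 0.04, 0.16, 0.27.

C5 is the alkene carbon that sits next to the ring oxygen of the enol ether. The computed charges show that on the way to the transition state C5 has become more positive by 0.12 e: the largest such shift among the labelled atoms.

About half of the shift in charge on the labelled atoms is done by the transition state.

Counted over every atom of the enol ether ring, partner B as a whole bears a net charge of +0.25 e at the transition state: it has given up that much negative charge to the other partner.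

Reactant end of the path, transition state, product end: in that order, the sum of the Wiberg orders of the changing bonds that end at one atom: C5 (O9-C5 and C7-C5): 1.83, 1.57, 1.87, the transition state's the lowest of the three.

For the closure of C8-C7 and O9-C5 in the same step the calculation gives a 23.2 kcal/mol barrier in electronic energy above the separated molecules at ωB97M-V/def2-TZVP//B3LYP-D3(BJ)/def2-SVP in the gas phase.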